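`COC(=O)[C:6]1=[C:9](C2CCC2)[O:2][C:8](=[O:3])[C:7]1=[O:1]`

Notes to self, on one saddle point and the several numbers it carries. Two bonds have to break, O2-C8 and C8-C7, in `COC(=O)[C:6]1=[C:9](C2CCC2)[O:2][C:8](=[O:3])[C:7]1=[O:1]>>COC(=O)[C:6]([C:9](C1CCC1)=[O:2])=[C:7]=[O:1].[C-:8]#[O+:3]`. Reading the drawing: the reactant holds a ring of five atoms, one oxygen and four carbons. The ester group stands on C6 and the cyclobutyl group on C9. C7 and C8 each carry a carbonyl oxygen, O1 and O3, and O2 links C8 to C9. Once O2-C8 and C8-C7 are cut, C8 leaves with O3 as carbon monoxide, C8-O3 rises to a triple bond, and the ring is open. O2 stays on C9, and O2-C9 rises to a double bond. C6-C9 drops to a single bond. C7-C6 rises to a double bond, so the chain ends in the cumulated run C6, C7, O1.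

As drawn, from left to right, this step is a loss of carbon monoxide from a furan-2,3-dione to an alpha-oxoketene.

So how high is the climb to the saddle point? Is that one number, or does it move with the method used for the energy? And what does a continuum around the molecule do to it?

For these notes, the level is ωB97M-V/def2-TZVP//B3LYP-D3(BJ)/def2-SVP in the gas phase and the energies are given in electronic energy, unless something else is named; a barrier is counted from the reactant at its lowest located minimum. Here the climb comes out as a barrier of 27.7 kcal/mol in electronic energy above the reactant at its lowest located minimum at ωB97M-V/def2-TZVP//B3LYP-D3(BJ)/def2-SVP in the gas phase.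

Now hold the structures fixed and change only the method for the energy. On the geometries optimised at B3LYP-D3(BJ)/def2-SVP, the saddle point's and those of the minima on both sides, the barrier in electronic energy above the reactant at its lowest located minimum in the gas phase comes to 28.2 kcal/mol at B3LYP-D3(BJ)/def2-SVP, 25.4 kcal/mol at B3LYP-D3(BJ)/def2-TZVP, 28.3 kcal/mol at M06-2X/def2-TZVP, 30.6 kcal/mol at ωB97X-D/def2-TZVP and 27.7 kcal/mol at ωB97M-V/def2-TZVP. Each of those entries can also be read as a shift against the level that produced the geometries. In the first comparison, going from B3LYP-D3(BJ)/def2-SVP to B3LYP-D3(BJ)/def2-TZVP//B3LYP-D3(BJ)/def2-SVP, in electronic energy in the gas phase, lowers the barrier, counted from the reactant at its lowest located minimum, by 2.8 kcal/mol. In the second, going from B3LYP-D3(BJ)/def2-SVP to M06-2X/def2-TZVP//B3LYP-D3(BJ)/def2-SVP, in electronic energy in the gas phase, moves the barrier, counted from the reactant at its lowest located minimum, by 0.1 kcal/mol, which counts as about the same. In the third, going from B3LYP-D3(BJ)/def2-SVP to ωB97X-D/def2-TZVP//B3LYP-D3(BJ)/def2-SVP, in electronic energy in the gas phase, raises the barrier, counted from the reactant at its lowest located minimum, by 2.4 kcal/mol.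

Does the medium enter too? For one solvent, going from the gas phase to a conductor-like polarizable continuum model of acetonitrile at B3LYP-D3(BJ)/def2-SVP, in electronic energy, raises the barrier, counted from the reactant at its lowest located minimum, by 3.9 kcal/mol, and going from the gas phase to the SMD (solvation model based on density) continuum model of acetonitrile at B3LYP-D3(BJ)/def2-SVP, in electronic energy, raises the barrier, counted from the reactant at its lowest located minimum, by 5.0 kcal/mol. For the other solvent, going from the gas phase to a conductor-like polarizable continuum model of toluene at B3LYP-D3(BJ)/def2-SVP, in electronic energy, raises the barrier, counted from the reactant at its lowest located minimum, by 2.2 kcal/mol, and going from the gas phase to the SMD (solvation model based on density) continuum model of toluene at B3LYP-D3(BJ)/def2-SVP, in electronic energy, raises the barrier, counted from the reactant at its lowest located minimum, by 3.2 kcal/mol.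

Last, where the step leads. The path closes with a reaction energy of 16.0 kcal/mol in electronic energy between the minima at the two ends of the path at B3LYP-D3(BJ)/def2-SVP in the gas phase. The step carries a reaction energy of 9.7 kcal/mol in electronic energy between the minima at the two ends of the path at ωB97M-V/def2-TZVP//B3LYP-D3(BJ)/def2-SVP in the gas phase.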